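Start with what sits around the reacting atoms, reading straight from the drawing: `C1CC1[NH2+:8][BH3-:5].C[C:1](C(F)(F)F)=[O:4]>>C1CC1[NH:8][BH2:5].C[C@H:1](C(F)(F)F)[OH:4]`. On the left, in `[BH3-:5][NH2+:8]C1CC1`, N8 carries a cyclopropyl group, H8, a second hydrogen and B5, and B5 carries H5 and two further hydrogens. N8 is drawn with a formal plus charge, B5 with a formal minus charge. The other molecule, `C[C:1](=[O:4])C(F)(F)F`, has C1 double-bonded to O4, and C1 also bears a methyl group and a trifluoromethyl group. The three fluorines stand on the carbon next to C1, none on C1 itself. O4 has no hydrogen on this side.

The step drawn here, read from left to right, is a transfer of two hydrogens from an amine borane to a carbonyl group.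

Now the bookkeeping, atom by atom. H5 starts on boron and ends on carbon: B5-H5 breaks and H5-C1 forms. H8 starts on nitrogen and ends on oxygen: H8-N8 breaks and H8-O4 forms. That makes two bonds that form and two that break, all in the same step. N8 and B5 are neighbours, and C1 and O4 are neighbours, so each molecule gives or takes its two hydrogens across one bond. C1-O4 drops to a single bond. B5-N8 is drawn single on both sides; what differs in the drawing is that the formal charges on N8 and B5 are gone on the right.

The right side, for later reference. In `[BH2:5][NH:8]C1CC1`, N8 keeps the cyclopropyl group, B5 and one hydrogen, and B5 keeps its two remaining hydrogens. In `C[C@@H:1]([OH:4])C(F)(F)F`, C1 holds four different groups: the methyl group, the trifluoromethyl group, the former H5 and O4, with the former H8 now on O4. The drawing gives C1 one definite configuration. The methyl group, the trifluoromethyl group and the cyclopropyl group pass through the step with none of their own bonds on the list of bonds that form or break.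

How far a bond has come means the share that it has made of its change in Wiberg bond order between the path's two ends; energies are electronic, at B3LYP-D3(BJ)/def2-SVP, in the gas phase, counted from the complex of the two partners. 5.9 kcal/mol up to the saddle point, -23.0 kcal/mol from end to end of the path. The saddle point in numbers: H8-O4 1.47 Å (bond order 0.22), H5-C1 1.42 Å (bond order 0.38), H8-N8 1.10 Å (bond order 0.67) and B5-H5 1.35 Å (bond order 0.54). The 235 steps of its class, computed alike, have a median of 38% for how far the four forming and breaking bonds have come at the saddle point, and eight of ten lie between 34% and 40%; here it is 32% on the mean: this step lies under the lower end of that span. Of these steps the half with a reaction energy of -17.5 kcal/mol or under has its saddle points at a median of 36%, the other half at 39%: in this class the bonds have come less far at the saddle points of the more downhill steps; this step is of the more downhill half. The 167 classes computed alike, cut in three by their median reaction energies: in the most downhill third (-107.9 kcal/mol to -35.0 kcal/mol) the classes' saddle points lie at a median of 26%, in the middle third at 39%, in the third at the uphill end (-7.8 kcal/mol to +38.4 kcal/mol) at 51%; this step's class, at -17.5 kcal/mol, is of the middle third; for related steps textbooks know this direction, the more downhill the earlier the saddle point, as the Hammond postulate. Eight of ten or more of the steps of this step's class keep within 4 points of its median; allow for as much on a next step of the class; less far the more downhill that next step is.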